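`F[CH2:4]/[CH:7]=[CH:10]\[CH:8]=[CH:6]/[CH:1]=[CH2:11]>>F/[CH:4]=[CH:7]/[CH:10]=[CH:8]\[CH:6]=[CH:1]/[CH3:11]`

`NC(=O)[CH2:4]/[CH:7]=[CH:10]\[CH:8]=[CH:6]/[CH:1]=[CH2:11]>>NC(=O)/[CH:4]=[CH:7]/[CH:10]=[CH:8]\[CH:6]=[CH:1]/[CH3:11]`

Read from left to right, both reactions drawn here are of one class: each is a [1,7]-sigmatropic hydrogen shift.

One group is all that separates these two structures: the fluoro member carries a fluorine atom on C4, and the carbamoyl member carries a carbamoyl group there, a carbonyl carbon bonded to C4 with an amino group on that same carbon. Everything else is common to both. Each reactant is an open chain of seven carbons, running C4, C7, C10, C8, C6, C1, C11, with three double bonds in alternation: C7-C10, C8-C6 and C1-C11. C4 is the saturated end of the chain and holds H4; C11 is the methylene end. In both reactions H4-C4 breaks and H4-C11 forms, so H4 passes from one end of the chain to the other. The double bonds shift one place along: C4-C7, C10-C8 and C6-C1 each rise to a double bond, while C7-C10, C8-C6 and C1-C11 each drop to a single bond. The changed group sits directly on a reacting atom, the carbon that gives up H4, and it stays bonded to C4. Each product is again a chain of seven carbons with three double bonds, now with a methyl end at C11 and the fluorine atom or the carbamoyl group on the doubly bonded carbon C4.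

Both kinds of energy rest on the geometries computed at B3LYP-D3(BJ)/def2-SVP, and the harmonic frequencies are computed there too; which barrier is the lower is said only for gaps over 1.0 kcal/mol; the level B3LYP-D3(BJ)/def2-SVP and the gas phase apply to every barrier here; both members' barriers are counted from the reactant at its lowest located minimum; for the free energies every molecule counts as an ideal gas at 1 atm and 298.15 K.

In electronic energy the barrier is 20.3 kcal/mol for the fluoro member and 18.9 kcal/mol for the carbamoyl member: the two lie 1.4 kcal/mol apart, and the carbamoyl member has the lower barrier.

The fluoro member's barrier stands at 19.8 kcal/mol and the carbamoyl member's at 18.1 kcal/mol in free energy: the two lie 1.7 kcal/mol apart, and the carbamoyl member has the lower barrier.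

Between electronic energy and free energy the two barriers move by -0.5 kcal/mol (the fluoro member) and -0.8 kcal/mol (the carbamoyl member): the gap (the carbamoyl member's barrier less the fluoro member's) goes from -1.4 kcal/mol to -1.7 kcal/mol and so moves by 0.3 kcal/mol.

Across 164 counted pairs of 66 reactions in this class, the same change of the kind of energy moves a barrier by 0.7 kcal/mol in the median and a pair's gap by 0.3 kcal/mol, sizes without sign; eight of ten gaps move by 0.7 kcal/mol or less; among the 102 pairs with a called gap in electronic energy the order is the same in free energy for 79, the other way round for none and too close to call for 23; this pair is one of those counted.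

As for a further pair of this class, the gap in free energy is estimated as the gap in electronic energy, plus or minus 0.7 kcal/mol in eight cases of ten; a barrier by itself moves by 0.7 kcal/mol in the median, at least twice as far as a gap (0.3 kcal/mol); none of these numbers says how accurate the harmonic treatment is.

This pair's own move of the gap, 0.3 kcal/mol, lies within the 0.7 kcal/mol that covers eight cases of ten; the carbamoyl member has the lower barrier in electronic energy and in free energy alike: the order holds.

How often such an estimate holds was counted on some computed cases of the class; for further cases it may hold less often.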